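The bonds to track in `C[C@@H:4]([OH:5])[C@H:8](O)[O:1]O>>C[C@H:4]([O:1]O)[CH:8](O)[OH:5]` are C8-O5, C4-O1, C8-O1 and C4-O5. A class here gathers steps in which the same bonds change; in this step two carbon-oxygen bonds form and two carbon-oxygen bonds break; its fellow members are steps that start from one molecule, from two public data sets, recomputed here. Membership goes by the changing bonds and by which of them share an atom, not by what else the molecule bears; the largest member has 9 non-hydrogen atoms.

Notes on the drawing. The reactant is a neutral three-carbon chain: a methyl group, then C4, then C8. C4 carries a hydrogen and the hydroxyl oxygen O5. C8 carries a hydrogen, a hydroxyl group of its own and a hydroperoxy group, attached through O1, whose outer oxygen bears the terminal hydrogen. Both C4 and C8 are stereocentres as drawn. C4 and C8 are directly bonded, so the two oxygens O1 and O5 swap carbons across that bond. At C8, the C8-O1 bond breaks and the C8-O5 bond forms. At C4, the C4-O5 bond breaks and the C4-O1 bond forms. One molecule goes in and one isomer comes out, with no partner involved. At the saddle point the reacting atoms form a ring of four atoms. What is new in the product: C8 now bears two hydroxyl groups, one of them through O5, and C4 bears the hydroperoxy group through O1, with the drawn configuration at C4 inverted.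

On geometries from B3LYP-D3(BJ)/def2-SVP throughout: electronic energies in the gas phase, with barriers from the minimum at the reactant end of the path. This step's barrier reads 89.1 kcal/mol at M06-2X/def2-TZVP and 83.3 kcal/mol at ωB97M-V/def2-TZVP, a move by -5.8 kcal/mol. The class's own record, 127 steps computed alike: a median move of -5.4 kcal/mol, eight of ten from -6.3 kcal/mol to -3.8 kcal/mol: this step lies inside that span. The rule to carry over to a next step of this class computed alike: barrier at M06-2X/def2-TZVP plus the class's median gives the barrier at ωB97M-V/def2-TZVP, within 1.6 kcal/mol for eight of ten or more of the steps counted. Left as it stands, this step's 89.1 kcal/mol at M06-2X/def2-TZVP lies 5.8 kcal/mol from its barrier at ωB97M-V/def2-TZVP; once the median is added the distance is 0.4 kcal/mol (the sum: 83.7 kcal/mol): within the allowance. This step belongs to the 127 steps counted.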